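A: The step is `C[C:8]1=[CH:3][C:9](=O)[C@:1]1(C)C(F)F>>C/[C:8]([CH:3]=[C:9]=O)=[C:1](\C)C(F)F`. C9-C1 breaks, and no bond forms between atoms that stand apart in the reactant. The other three bonds change order: C9-C3 rises to a double bond, C8-C1 rises to a double bond and C3-C8 drops to a single bond.

B: What does the reactant look like around those atoms?

A: A four-membered ring, running C8, C3, C9, C1 and back to C8. C8 carries a methyl group and is double-bonded to C3, which carries one hydrogen. C9 is the carbonyl carbon. C1 carries a methyl group and a difluoromethyl group, has four carbon neighbours and is a stereocentre as drawn.

B: And once C9-C1 is gone, what is left?

A: An open chain. C9 ends as the ketene carbon, double-bonded to C3 and to its oxygen. C3 is joined to C8 by a single bond, and C8 and C1 are double-bonded in the product.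

B: Do the substituents stay on their atoms?

A: Yes. The hydrogen stays on C3, the oxygen on C9, one methyl group on C8, and the other methyl group and the difluoromethyl group on C1.

B: Does the drawn product fix the geometry at C8-C1?

A: It does. The two methyl groups stand on the same side of that double bond, so the ketene arm and the difluoromethyl group share the other side. The stereocentre at C1 is gone in the product.

B: Is the whole change one saddle point between the ring and the open chain?

A: Yes, the calculation has one saddle point between those two minima.

B: How high is that saddle point?

A: Each number in a solvent rests on single points at the gas-phase geometries, in electronic energy at B3LYP-D3(BJ)/def2-SVP, and is set against the gas phase; the barrier is counted from the minimum at the reactant end of the path; up to 0.5 kcal/mol counts as about the same.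

B: The calculation assigns the ring opening a barrier of 25.5 kcal/mol in the gas phase.

A: In the conductor-like model acetonitrile raises the barrier by 0.7 kcal/mol and toluene raises it by 0.4 kcal/mol: the second counts as about the same as in the gas phase.

B: In SMD acetonitrile raises the barrier by 0.8 kcal/mol and toluene raises it by 0.6 kcal/mol.

A: For each solvent the two continuum models, the conductor-like one and SMD, give barriers within 0.5 kcal/mol of each other.

B: By charge is meant the IAO charge.

A: The labelled atoms are C1, C3, C8 and C9, the ring carbons of the reactant, and at them C9-C1 breaks, C9-C3 rises to a double bond, C8-C1 rises to a double bond and C3-C8 drops to a single bond.

B: The labelled atoms bear 0.15 e more charge, whatever its sign, at the transition state than at the reactant end of the path.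

A: In every 100 steps computed alike whose labelled atoms bear over 0.10 e more charge, signs aside, at the transition state, acetonitrile in the conductor-like model lowers the barrier in 64, raises it in 15 and leaves it about the same in 21: this step belongs to the 15 with the higher barrier; in SMD acetonitrile raises this step's barrier.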